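I start with the drawing. The 4-chlorophenyl case is `Clc1ccc([C:8]([CH:10]=[C:3]=[O:1])=[O:2])cc1.C[C:9]#[CH:4]>>C[c:9]1[c:3](=[O:1])[cH:10][c:8](-c2ccc(Cl)cc2)[o:2][cH:4]1`. I take the ketene `[O:1]=[C:3]=[CH:10][C:8](=[O:2])c1ccc(Cl)cc1` and read along its chain: O2, C8, C10, C3. O1 sits on C3, and the 4-chlorophenyl ring sits on C8. The alkyne `[CH:4]#[C:9]C` brings C4 and C9, and the methyl group stands on C9. I see two new bonds: O2-C4 forms and C3-C9 forms. The product `Cc1coc(-c2ccc(Cl)cc2)cc1=O` has a six-membered ring.

Now the one change. The second member starts from `[O:1]=[C:3]=[CH:10][C:8](=[O:2])C1CCCC1`, with a cyclopentyl ring on C8. The alkyne stays the same, and the product is `C[c:9]1[cH:4][o:2][c:8](C2CCCC2)[cH:10][c:3]1=[O:1]`. So the varied group sits on a carbon that gains no new neighbour. That carbon is still a reacting atom: O2-C8 drops to a single bond and C8-C10 rises to a double bond (elsewhere, C3-C10 drops to a single bond and C4-C9 drops to a double bond). O2, right next to it, takes a new bond.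

What would a forecaster make of these structures alone? The forecaster reasoned that the alkyne would feed electrons into a low empty orbital of the chain. It expected negative charge to build up over the carbonyl unit. The forecaster argued that a 4-chlorophenyl ring would spread that charge and lower the empty orbital. A cyclopentyl group should offer no such conjugation and should raise that orbital. Aryl conjugation should also settle the starting ketone, and that should give back part of the advantage. The forecaster concluded that the gain at the transition state would outweigh this loss. It expected the 4-chlorophenyl member to have the lower barrier by a clear margin.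

The level is ωB97M-V/def2-TZVP//B3LYP-D3(BJ)/def2-SVP in the gas phase and the energies are given in electronic energy, unless something else is named; a barrier is counted from the separated molecules. Now the direction: the blind forecast that the 4-chlorophenyl member would have the lower barrier holds: the barrier in electronic energy above the separated molecules at ωB97M-V/def2-TZVP//B3LYP-D3(BJ)/def2-SVP in the gas phase for the 4-chlorophenyl member, 24.5 kcal/mol, is lower than that for the cyclopentyl member, 25.8 kcal/mol. The blind forecast of 1.5 kcal/mol for the gap by which the 4-chlorophenyl member would lie below the other, both barriers taken in electronic energy above the separated molecules at ωB97M-V/def2-TZVP//B3LYP-D3(BJ)/def2-SVP in the gas phase, came out 0.2 kcal/mol too large, which counts as a hit. Going from the cyclopentyl member to the 4-chlorophenyl member, the barrier in electronic energy above the separated molecules at ωB97M-V/def2-TZVP//B3LYP-D3(BJ)/def2-SVP in the gas phase of the 4-chlorophenyl member lies 1.3 kcal/mol below that of the cyclopentyl member.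

I turn to the saddle points. The group stands on C8. The next bond to ask about is O2-C4, and I take C3-C9 beside it. The 4-chlorophenyl member shows O2-C4 at 2.19 Å and C3-C9 at 2.09 Å at the transition state of the 4-chlorophenyl member. The cyclopentyl member shows O2-C4 at 2.19 Å and C3-C9 at 2.14 Å at the transition state of the cyclopentyl member. By bond order is meant the Wiberg bond order in the IAO basis, at B3LYP-D3(BJ)/def2-SVP. With that meaning fixed, I compare the two: the two members are about the same in the O2-C4 distance, the share of its change in bond order that O2-C4 has made and the share of its change in bond order that C3-C9 has made, all at the transition state. Now I isolate the remaining bond. C3-C9 at the transition state of the cyclopentyl member, 2.14 Å, is longer than that bond at the transition state of the 4-chlorophenyl member, 2.09 Å.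

Where on the path do these saddle points stand? The transition state is early in both members.

Where does the step end? The reaction energy in electronic energy between the separate, relaxed molecules of the two sides at ωB97M-V/def2-TZVP//B3LYP-D3(BJ)/def2-SVP in the gas phase for the cyclopentyl member, -56.3 kcal/mol, and that for the 4-chlorophenyl member, -55.3 kcal/mol, are about the same.

One pair of barriers remains, taken at the level of the geometries. The barrier in electronic energy above the separated molecules at B3LYP-D3(BJ)/def2-SVP in the gas phase for the 4-chlorophenyl member, 16.3 kcal/mol, is lower than that for the cyclopentyl member, 18.1 kcal/mol.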